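How does this ring come apart, bond by bond, in `O=[S:2]1(=O)[CH2:3][CH:7]=[CH:1][C:4](Oc2ccccc2)=[CH:10][CH2:9]1>>O=[S:2]=O.c1ccc(O/[C:4](=[CH:1]/[CH:7]=[CH2:3])[CH:10]=[CH2:9])cc1`, and how high is the barrier?

Let us go slowly and take it from the drawing. The ring as drawn has seven atoms. S2 carries its two oxygens and sits between two methylene carbons, C3 and C9. C3 is joined to C7, and C7 is double bonded to C1. On the other side, C9 is joined to C10, and C10 is double bonded to C4. C4 carries the phenoxy group, and a single bond links C4 to C1. The two bonds that break are C3-S2 and C9-S2. In the drawn triene, C3-C7, C1-C4 and C10-C9 are double bonds, while C7-C1 and C4-C10 are single bonds.

As drawn, from left to right, this step is a cheletropic loss of sulfur dioxide from a 2,7-dihydrothiepine 1,1-dioxide to a hexa-1,3,5-triene whose middle double bond is cis along the chain.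

What would one expect from the structures alone? The forecaster reasoned that the step was thermally allowed, and it expected a concerted path through a single transition state. The forecaster reasoned that the emerging triene could stay conjugated as the sulfur left. It thought that this would keep the barrier down. The forecaster reasoned that electron density at C9 would spread over C10 and C4, where the oxygen of the phenoxy group could donate. It expected nothing comparable at C3. It therefore expected C9-S2 to run ahead of C3-S2. The forecaster reasoned that two carbon-sulfur bonds would be traded for a conjugated triene and a very stable small molecule, so it expected a central transition state.

Now for the calculation. The level is B3LYP-D3(BJ)/def2-SVP in the gas phase and the energies are given in electronic energy, unless something else is named; a barrier is counted from the minimum at the reactant end of the path. Bond orders are Wiberg bond orders in the IAO basis and charges are IAO charges.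

Watch C3-S2 and C9-S2 here: 2% into the stretch of the path in which the bonds change, the electronic energy at B3LYP-D3(BJ)/def2-SVP in the gas phase stands at 5.4 kcal/mol above the minimum at the reactant end of the path; C3-S2 is 1.86 Å long (bond order 0.70), C9-S2 is 1.95 Å long (0.65).

Where does the transition state lie? The transition state lies at 54% of the stretch of the path in which the bonds change. The blind forecast that the transition state would be central does not hold: judged by how far the bond changes have come at the transition state, 65% on average (under 40% early, over 60% late), the transition state is late; the per cent of the stretch says where it lies on the way, which is another measure.

What of the sequence of C9-S2 and C3-S2? The blind forecast that C9-S2 would change before C3-S2 along the path has the numbers leaning its way: they put C9-S2 ahead, though not by enough on every measure for a firm call. For the two bonds themselves, C9-S2 is half changed at 36% of the stretch of the path in which the bonds change, and C3-S2 is half changed at 51% of that stretch. On the overall shape, the blind forecast that the path would run in one stage holds: the path has a single stage.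

How high is the climb? The calculation gives a 36.2 kcal/mol barrier in electronic energy above the minimum at the reactant end of the path at ωB97M-V/def2-TZVP//B3LYP-D3(BJ)/def2-SVP in the gas phase. The path's own barrier comes out as a 19.2 kcal/mol barrier in electronic energy above the minimum at the reactant end of the path at B3LYP-D3(BJ)/def2-SVP in the gas phase. The blind forecast of 27.0 kcal/mol for the barrier in electronic energy above the minimum at the reactant end of the path at B3LYP-D3(BJ)/def2-SVP in the gas phase lies 7.8 kcal/mol over the calculated value.

Now return to C3-S2 and C9-S2: 97% into the stretch of the path in which the bonds change, the electronic energy at B3LYP-D3(BJ)/def2-SVP in the gas phase stands at 15.9 kcal/mol above the minimum at the reactant end of the path; C3-S2 is 2.64 Å long (bond order 0.11), C9-S2 is 2.93 Å long (0.04).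

The point at 97% of that stretch is not the path's end: its energy stands 3.8 kcal/mol above the minimum at the product end of the path. The step has a 12.1 kcal/mol reaction energy in electronic energy between the minima at the two ends of the path at B3LYP-D3(BJ)/def2-SVP in the gas phase. B3LYP-D3(BJ)/def2-SVP puts this step's reaction energy too low: on the same geometries ωB97M-V/def2-TZVP gives +24.1 kcal/mol.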